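Two molecules stand on the reactant side: `[O:3]=[CH2:7]`, a carbonyl compound whose carbon C7 bears only hydrogens, and `[H]/N=[CH:2]\[O:6]C(C)=O`. In the second molecule C2 is doubly bonded to a nitrogen that carries one hydrogen, bears one hydrogen itself, and is singly bonded to O6. O6 in turn belongs to an acetoxy group, so it sits between C2 and an ester carbonyl carbon. The product is a single molecule, `[H]/N=[CH:2]\[O:3][CH2:7][O:6]C(C)=O`, in which the unit made of O3 and C7 stands between C2 and O6.

Setting the drawings side by side gives the list of changes. C7-O6 forms. C2-O3 forms. C2-O6 breaks. C7-O3, drawn double in the reactant, drops to a single bond in the product. The four reacting atoms C2, O3, C7 and O6 make up a ring of four atoms at the transition state.

What would one anticipate from the structures alone? The forecaster reasoned that the exchange is polar in character. It reasoned that positive charge developing at C2 would be taken up by the neighbouring nitrogen. The forecaster thought the acyloxy group a good leaving group, since the ester carbonyl should stabilise the departing fragment. The breaking bond was therefore expected to be stretched a good deal at the saddle point, while the new bond from O6 to C7 was expected to hold a smaller share of its final bond order. The forecaster argued that a bond in its beginnings should gain order slowly with distance. On the barrier, the forecaster judged that a four-membered arrangement would be costly, that no surrounding medium would help the charge separation, and that the oxygen of the carbonyl partner should be a poor nucleophile.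

Now the geometry of the saddle point. For the three bonds that form or break, the calculation gives 1.94 Å for C7-O6 and 2.00 Å for C2-O3 and 1.94 Å for C2-O6 at the transition state. On the forming bond to the acetate oxygen, the forecast of 1.92 Å for C7-O6 came out 0.02 Å too short, which counts as a hit. On the breaking bond, the forecast of 2.02 Å for C2-O6 came out 0.08 Å too long, which counts as a hit.

Distances say little by themselves about how far each bond has changed, and bond orders are the appropriate quantity; charges are IAO charges and bond orders are Wiberg bond orders in the IAO basis, at B3LYP-D3(BJ)/def2-SVP on the data set's geometries. The calculation gives a bond order of 0.37 for C2-O6 at the transition state and a bond order of 0.36 for C7-O6. Expressed as shares of the change between the reactant and product pictures, C2-O6 stands at 64% of its change in bond order, and C7-O6 stands at 38% of its change in bond order. For the third bond, C2-O3 stands at 28% of its change in bond order. On the comparison that was ventured: the blind forecast that C2-O6 would be further along than C7-O6 at the transition state holds: at the transition state, C2-O6 is further along than C7-O6. The carbonyl bond of the small partner retains part of its double-bond character, with a bond order of 1.51 for C7-O3 at the transition state. As to where the saddle point stands between the two sides, on average the three forming and breaking bonds stand at 43% of their change in bond order, and this is a central transition state.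

Is charge separated across the ring? The calculation assigns C2 with a charge of 0.26 e at the transition state and O6 with a charge of -0.45 e. On the other partner it assigns C7 with a charge of 0.17 e and O3 with a charge of -0.46 e.

There remains the question of the energies, for which a convention has to be fixed: energies are given in electronic energy at B3LYP-D3/TZVP in the gas phase, unless something else is named, and a barrier is counted from the separate reactants, each as the data set optimised it on its own. The energies are the RGD1 data set's own, at B3LYP-D3/TZVP; the set assigned the saddle point to this reaction with a trained classifier and reports no path followed from it at a DFT level; bond orders and charges are ours, at B3LYP-D3(BJ)/def2-SVP on the data set's geometries. The calculation gives a barrier of 45.9 kcal/mol in electronic energy at B3LYP-D3/TZVP in the gas phase (above the separate reactants, each as the data set optimised it on its own). Against this value, the blind forecast of 33.0 kcal/mol for the barrier in electronic energy at B3LYP-D3/TZVP in the gas phase (above the separate reactants, each as the data set optimised it on its own) came out 12.9 kcal/mol too low. For the balance of the two sides the calculation gives a reaction energy of -16.7 kcal/mol in electronic energy at B3LYP-D3/TZVP in the gas phase (between the molecules of the two sides, each as the data set optimised it on its own). For the back reaction, in which the product gives up the inserted unit again, the calculation gives a reverse barrier of 62.5 kcal/mol in electronic energy at B3LYP-D3/TZVP in the gas phase (above the product as the data set optimised it on its own).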